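In `CC(=O)[C@H:4]1[CH:3]=[C:8](C(F)(F)F)[O:9]1>>CC(=O)/[CH:4]=[CH:3]/[C:8](C(F)(F)F)=[O:9]`, the acetyl group sits on C4, the saturated ring carbon, which also bears one hydrogen, and the trifluoromethyl group sits on C8, the ring carbon joined to O9. C3, between C4 and C8, bears one hydrogen, and O9 bears no group: it links C8 to C4. The starting ketone carries a ring of four atoms, three carbons and one oxygen, with one carbon-carbon double bond in it. That double bond joins C3 to C8, and C4 is a stereogenic centre as drawn. The ring opens when O9-C4 breaks. C3-C4 rises to a double bond, and C8-C3 drops to a single bond. O9-C8 rises to a double bond, and C8 is now a ketone carbon. The product is an open chain in which the new double bond carries a ketone carbonyl on each end, drawn trans. The transition state is s-cis: the oxygen of the non-reacting carbonyl group on C4 lies on the same side of its bond to C4 as the forming double bond C3-C4.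

The numbers of 54 reactions of our own computing, each, as drawn, a four-electron ring opening of a 2H-oxete, stand together on a card (a summary in numbers, counted over reactions of one class) of this reaction's class; these reactions all start from a 2H-oxete with a group at position 2, the saturated carbon, a 3-methyl or 4-methyl-2H-oxete with a group at position 2, a 2-methyl-2H-oxete with a group at position 3 or 4, or a 2H-oxete with a trifluoromethyl group at position 4 and a group at position 2; for each the path counted is the one that forms the new stereogenic double bond in the (E) form. Energies are electronic energies at ωB97M-V/def2-TZVP//B3LYP-D3(BJ)/def2-SVP in the gas phase; a barrier counts from the minimum at the reactant end of the path. The card's barriers: median 21.2 kcal/mol; eight in ten from 15.2 kcal/mol to 27.5 kcal/mol. For a member left out, the estimate by the others' median lies 3.9 kcal/mol from its calculated barrier on the mean; it comes within two kcal/mol for 31% of the members. This reaction's own estimate, made without it, is 21.1 kcal/mol. The calculation on this reaction itself puts the barrier at 29.2 kcal/mol. This reaction's barrier falls over the upper end of the span of eight of ten of the card's barriers. The estimate came out 8.1 kcal/mol too low, a miss larger than the card's mean error of 3.9 kcal/mol. At the saddle point, in eight of ten of the card's reactions O9-C4 measures between 1.96 Å and 2.01 Å; the card's estimate is 1.98 Å, the calculated length 1.98 Å.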